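The bonds to be made in `C[N-:4][N+:9]#[C:8]c1c(F)c(F)c(F)c(F)c1F.CN(C)[C:3]#[N:6]>>CN(C)[c:3]1[n:4](C)[n:9][c:8](-c2c(F)c(F)c(F)c(F)c2F)[n:6]1` are C8-N6 and N4-C3, and each joins an end of one reactant to an end of the other. As drawn, from left to right, this step is a 1,3-dipolar cycloaddition of a nitrile imine to a cyano group. The nitrile imine `C[N-:4][N+:9]#[C:8]c1c(F)c(F)c(F)c(F)c1F` offers three reacting atoms in a row, N4, N9 and C8. N4 carries a methyl group and the formal negative charge, N9 carries the formal positive charge, and a triple bond ties N9 to C8, which carries a pentafluorophenyl group. The partner `CN(C)[C:3]#[N:6]` is dimethylcyanamide, in which a triple bond ties C3 to the terminal N6 and C3 also carries the dimethylamino group. The new bond C8-N6 links the carbon bearing the pentafluorophenyl group to the nitrogen of the cyano group, and the new bond N4-C3 links the nitrogen bearing the methyl group to the carbon bearing the dimethylamino group. At the saddle point the reacting atoms form a ring of five atoms. The product `CN(C)[c:3]1[n:4](C)[n:9][c:8](-c2c(F)c(F)c(F)c(F)c2F)[n:6]1` has a new five-membered ring of three nitrogens and two carbons, in which N9 stands between N4 and C8, and N6 between C8 and C3. C8-N9 and N6-C3, triple bonds as drawn in the reactants, are ring bonds there, and N9 and N6 bear no substituent. N4 and N9 carry no formal charge in the product. Both barriers start from the separated molecules; B3LYP-D3(BJ)/def2-SVP is the level of geometries, harmonic frequencies and energies alike; the gases are ideal, 1 atm each, 298.15 K; in this class two molecules meet at the saddle point. To reach a free energy of activation the electronic barrier is corrected for zero-point energy, for thermal enthalpy and, through minus the temperature times its change, for entropy. In free energy the barrier of this step reads 16.5 kcal/mol, in electronic energy 4.2 kcal/mol: they differ by the correction, +12.3 kcal/mol. By itself the entropy term is +12.1 kcal/mol: two molecules that moved freely are one unit at the saddle point, and that motion is now vibration. A median correction of +13.2 kcal/mol comes from 48 counted steps of the class; the range +12.2 kcal/mol to +14.4 kcal/mol covers four of five; the step told here lies inside that range. Add 13.2 kcal/mol to a further step's electronic barrier to estimate its barrier in free energy; of the class's counted steps at least four in five lay within the margin, 1.2 kcal/mol. 4.2 kcal/mol plus 13.2 kcal/mol makes 17.4 kcal/mol; computed: 16.5 kcal/mol; the gap, 0.9 kcal/mol, lies inside the margin.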